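`CCC1(CC)CC[C:9](=[O+:7][O-:1])CC1`

Look at C9-O1 and C9-O7 in `CCC1(CC)CC[C:9](=[O+:7][O-:1])CC1>>CCC1(CC)CC[C:9]2(CC1)[O:7][O:1]2`: which of these bonds has to be made, and what becomes of the other? The step drawn here, read from left to right, is a closure of a carbonyl oxide to a dioxirane.

Take C9-O1 to start with. On the left O1 is a terminal oxygen with no bond to C9; on the right C9-O1 closes as the one new bond. And C9-O7? Drawn double on the left, it drops to a single bond on the right. Does anything break outright? In the drawing, no bond is gone.

What are you looking at on the left? You have a six-membered carbon ring, and the ring carbon opposite C9 carries two ethyl groups. C9 itself is the ring carbon that holds the chain of two oxygens. Now check the formal charges: O7 bears a plus charge and O1 a minus charge, and the molecule as a whole is neutral. What are you looking at on the right? You have a molecule with no formal charges, in which C9 is a spiro centre: it belongs to the six-membered carbon ring and to a new three-membered ring made up of C9, O7 and O1.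

Everything here is at B3LYP-D3(BJ)/def2-SVP in the gas phase, the geometries and harmonic frequencies too; a reaction energy here is the product side's energy less the reactant side's, taken between the reactant and the product, each at its lowest located minimum; the class is one in which one molecule becomes another; 298.15 K, every species an ideal gas at 1 atm; the entropy term means minus the temperature times the entropy of the product side less that of the reactant side, so lost entropy shows as a plus. This step's reaction energy: -20.4 kcal/mol in electronic energy, -19.0 kcal/mol in free energy; the correction is +1.4 kcal/mol. By itself the entropy term is +0.9 kcal/mol: no molecule is gained or lost, so almost none of the free motion becomes vibration, or vibration free motion; the remaining +0.5 kcal/mol of the correction comes from zero-point energy and thermal enthalpy. Class aside, over 17,607 computed steps in which one molecule becomes another, none larger than 26 non-hydrogen atoms, +0.1 kcal/mol is the median correction, and from -1.6 kcal/mol to +3.1 kcal/mol lie four in five; for any such step of a class not counted here the rule by the count of molecules lets the electronic reaction energy stand as the estimate; margin 3.0 kcal/mol. For the 32 steps counted in this class alone the correction has a median of +1.1 kcal/mol and spans +0.3 kcal/mol to +1.6 kcal/mol in four cases of five; the step told here stands inside that range. With the class known, add 1.1 kcal/mol to a further step's electronic reaction energy to get the one in free energy, with a margin of 0.8 kcal/mol (how far that range reaches from its median: at least four in five of the counted steps stay within that margin); such a margin covers the correction alone and says nothing of how accurate either reaction energy is; this class's margin exceeds half of its median correction (0.8 kcal/mol against 1.1 kcal/mol): four in five counted steps are corrected the same way, by anything from +0.3 kcal/mol to +1.6 kcal/mol, so the class's rule gives the sign rather than the amount. This step by the count of molecules: -20.4 kcal/mol unchanged, against -19.0 kcal/mol from the calculation, a gap of 1.4 kcal/mol, inside the count's margin of 3.0 kcal/mol. By the class's rule the estimate is -20.4 kcal/mol plus 1.1 kcal/mol, or -19.3 kcal/mol: a gap of 0.3 kcal/mol to the computed -19.0 kcal/mol, inside that rule's margin of 0.8 kcal/mol; here the class's rule comes nearer.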